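What does this amine borane do to this imine, atom by atom?

Good question, and the place to begin is the reactant end of the path, with the reaction as drawn: `[BH3-:5][NH3+:4].C/[N:2]=[CH:8]/c1cccc(OC(F)(F)F)c1>>[BH2:5][NH2:4].C[NH:2][CH2:8]c1cccc(OC(F)(F)F)c1`. Read it from left to right and keep the labels in mind, since the whole argument runs on them. In `[BH3-:5][NH3+:4]`, B5 and N4 are bonded to each other. B5 carries H5 among its three hydrogens, and N4 carries H4 among its three. The formal charges sit on these two atoms, minus on boron and plus on nitrogen. In `C/[N:2]=[CH:8]/c1cccc(OC(F)(F)F)c1`, N2 bears a methyl group and is double-bonded to C8, and C8 carries one hydrogen and a benzene ring with a trifluoromethoxy group on it.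

Now compare the right side. In `C[NH:2][CH2:8]c1cccc(OC(F)(F)F)c1`, the former H4 stands on N2 and the former H5 stands on C8, and the methyl group and the ring have kept their places. So two bonds must form, H4-N2 and H5-C8, and two must break, H4-N4 and B5-H5. C8-N2 drops to a single bond. In `[BH2:5][NH2:4]`, B5 and N4 are still joined.

As drawn, from left to right, this step is a transfer of two hydrogens from an amine borane to an imine.

Two conventions come in here. Energies are given in electronic energy at B3LYP-D3(BJ)/def2-SVP in the gas phase, unless something else is named, and a barrier is counted from the complex of the two partners. Charges are IAO charges and bond orders are Wiberg bond orders in the IAO basis.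

Now the path itself. Look at the two hydrogens H4 and H5 and the four bonds they are part of: 4% into the stretch of the path in which the bonds change, the electronic energy at B3LYP-D3(BJ)/def2-SVP in the gas phase stands at 8.4 kcal/mol above the complex of the two partners; H4-N2 is 1.70 Å long (bond order 0.13), H5-C8 is 2.13 Å long (0.04), H4-N4 is 1.05 Å long (0.77), B5-H5 is 1.23 Å long (0.92).

With H4 and H5 in view, the next questions concern the saddle point. Where does the transition state lie? The transition state lies at 44% of the stretch of the path in which the bonds change. How high does it stand? The climb comes out as a barrier of 19.7 kcal/mol in electronic energy above the complex of the two partners at B3LYP-D3(BJ)/def2-SVP in the gas phase. Beside it stands a barrier of 23.6 kcal/mol in electronic energy above the complex of the two partners at ωB97M-V/def2-TZVP//B3LYP-D3(BJ)/def2-SVP in the gas phase.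

How far have the bonds come at that point? Judged by how far the bond changes have come, the transition state is early. The path runs in one stage.

Then look again at H4 and H5 and the same four bonds: 97% into the stretch of the path in which the bonds change, the electronic energy at B3LYP-D3(BJ)/def2-SVP in the gas phase stands at 9.0 kcal/mol below the complex of the two partners; H4-N2 is 1.02 Å long (bond order 0.87), H5-C8 is 1.12 Å long (0.86), H4-N4 is 1.98 Å long (0.04), B5-H5 is 1.98 Å long (0.06). The point at 97% of that stretch is not the path's end: its energy stands 8.9 kcal/mol above the minimum at the product end of the path. The calculation gives a reaction energy in electronic energy between the minima at the two ends of the path at B3LYP-D3(BJ)/def2-SVP in the gas phase that comes to -17.9 kcal/mol.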